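`CCO[C:8]1=[C:7](Cl)[CH2:1][N:4]=[N:5][CH2:9]1`

An ethoxy group sits on C8 and a chlorine on C7 in the ring of `CCO[C:8]1=[C:7](Cl)[CH2:1][N:4]=[N:5][CH2:9]1`, and these two ring carbons, joined by a double bond, stand next to the methylene carbons C9 and C1. The step as drawn is `CCO[C:8]1=[C:7](Cl)[CH2:1][N:4]=[N:5][CH2:9]1>>CCO[C:8]([C:7](Cl)=[CH2:1])=[CH2:9].[N:4]#[N:5]`. As drawn, from left to right, this step is a retro-Diels-Alder loss of dinitrogen from a 3,6-dihydropyridazine to a diene.

The ring has six atoms, and going around it they are C8, C7, C1, N4, N5 and C9. C1 is bonded to N4 and C9 to N5, and N4 and N5 share a double bond, so the two nitrogens stand between the two methylene carbons. Each nitrogen carries a ring carbon, its partner nitrogen and no hydrogen. Each methylene carbon holds two hydrogens. The two ends of the ring differ as drawn: C1 has the chlorine-bearing carbon as its neighbour, and C9 has the ethoxy-bearing carbon. No atom of the reactant carries a formal charge.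

Two bonds break in this step, C1-N4 and C9-N5, and the ring opens. N4 and N5 leave as `[N:4]#[N:5]`, with N5-N4 now a triple bond. The carbon part is the open-chain diene `[CH2:1]=[C:7](Cl)[C:8](=[CH2:9])OCC`: C1-C7 rises to a double bond, C8-C9 rises to a double bond, and C7-C8 drops to a single bond. C1 and C9 are now its two methylene ends, and the chlorine on C7 and the ethoxy group on C8 stay where they stood.

Electronic energies in the gas phase, barriers from the reactant at its lowest located minimum; both levels on geometries from B3LYP-D3(BJ)/def2-SVP. At B3LYP-D3(BJ)/def2-SVP this step's barrier is 11.8 kcal/mol, at ωB97M-V/def2-TZVP 13.8 kcal/mol: a move by +2.0 kcal/mol. Among the 326 steps of its class computed alike the median move is +3.3 kcal/mol; between +2.5 kcal/mol and +4.4 kcal/mol lie eight of ten: this step lies under the lower end of that span. Add the class's median to a barrier at B3LYP-D3(BJ)/def2-SVP: in eight of ten or more of these steps the sum lay within 1.1 kcal/mol of the barrier at ωB97M-V/def2-TZVP; on a next step of the class allow for as much. Tried on this step: 15.1 kcal/mol expected, 13.8 kcal/mol found at ωB97M-V/def2-TZVP: off by 1.3 kcal/mol, outside the allowance.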